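`C#[C:7][O:6]/[N:1]=[CH:9]\C`

The bond N1-C7 has to form and the bond O6-C7 has to break in this reaction: `C#[C:7][O:6]/[N:1]=[CH:9]\C>>C#[C:7]/[N+:1]([O-:6])=[CH:9]/C`. The bonds that change in this step: a carbon-nitrogen bond forms and a carbon-oxygen bond breaks; the members of its class, steps that start from one molecule, drawn from two public data sets and recomputed here, share this pattern. For the class it counts which bonds change and which of them share an atom, nothing else in the molecule; no member has more than 10 non-hydrogen atoms.

What is the starting molecule? It is an open chain of six non-hydrogen atoms, an oxime ether with no formal charge on any atom. O6 stands between C7 and N1, and N1 carries a double bond to C9.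

What sits at each end of that chain? C7 is the inner carbon of an ethynyl group: a triple bond joins it to a terminal carbon, which bears one hydrogen. At the other end, C9 bears one hydrogen and a methyl group.

Which atoms take part in the exchange of bonds? C7 is the atom common to both changes: O6-C7 breaks and N1-C7 forms. O6 and N1 are neighbours in the reactant, so the new bond joins C7 to the atom next to its old partner. At the saddle point, C7, O6 and N1 form a three-membered ring, and C9 lies outside it.

What is new in the product? It is a nitrone. N1 now bears the ethynyl group and a formal positive charge, and O6, with N1 as its one neighbour, bears a formal negative charge.

In this class one molecule passes through the saddle point; its barriers here are measured from the minimum at the reactant end of the path, at B3LYP-D3(BJ)/def2-SVP, on that level's own geometries and harmonic frequencies, the gas ideal at 1 atm, 298.15 K. To the electronic barrier are added the changes in zero-point energy and thermal enthalpy and the entropy term, which is minus the temperature times the change in entropy. This step's barrier is 58.5 kcal/mol in electronic energy and 57.5 kcal/mol in free energy: a correction of -1.0 kcal/mol. 111 steps counted for the class: a median correction of -1.6 kcal/mol, four in five between -2.4 kcal/mol and -0.5 kcal/mol; this step's correction lies inside that range. For a further step of the class: its electronic barrier less 1.6 kcal/mol, margin 1.1 kcal/mol: enough in at least four of five counted steps. For this step the median correction gives 56.9 kcal/mol, the computed barrier 57.5 kcal/mol: a gap of 0.6 kcal/mol, inside the margin.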